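We start with the groups on the board, in the step `N#C[C:2]1=[CH:9]CC[CH:8]=[CH:5]1.O=[N+]([O-])[C:4]#[C:6]C(F)(F)F>>N#C[C:2]1=[CH:5][C@@H:8]2CC[C@H:9]1[C:6](C(F)(F)F)=[C:4]2[N+](=O)[O-]`. On the left ring, C2 carries the cyano group, and C9 is bonded directly to C2, so that group sits next to one reacting end. C8, the other end, is bonded to C5, and C5 is bonded to C2. Two methylene groups link C9 and C8 around the back of the ring. On the alkyne, C4 carries the nitro group and C6 carries the trifluoromethyl group. The step drawn here, read from left to right, is a Diels-Alder reaction with an alkyne as the dienophile. Here partner A is `N#C[C:2]1=[CH:9]CC[CH:8]=[CH:5]1`, which bears C2, C5, C8 and C9, and partner B is `O=[N+]([O-])[C:4]#[C:6]C(F)(F)F`, which bears C4 and C6.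

Which bonds have to change? Two bonds form, C9-C6 and C8-C4. C2-C5 gains double-bond character, C9-C2 and C5-C8 each drop to a single bond, and C6-C4 drops from a triple to a double bond.

What would one expect from these structures? The forecaster reasoned that the nitro and trifluoromethyl groups would leave the alkyne very poor in electrons, and that the gap to the filled orbital of partner A would be small. The cyano group should only mildly dampen what partner A can donate, and the ring should spare it any conformational price. The forecaster inferred a figure for the barrier from this. The forecaster mistakenly held that the nitro group should send electron density to C6, the carbon remote from it, and that the cyano group should enrich C8 and pull the other way; in fact both groups withdraw density, the nitro group from C6 and the cyano group chiefly from C9. The forecaster judged the nitro group the stronger influence. A saddle point with C9-C6 clearly shorter than C8-C4 would then be expected, with the nitro-bearing carbon lagging.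

How long are the two forming bonds at the saddle? The optimised structure has lengths of 2.25 Å for C9-C6 and 2.52 Å for C8-C4 at the transition state. At the far end of the path we find a C9-C6 distance of 1.52 Å at the product end of the path and a C8-C4 distance of 1.51 Å. On C9-C6, the blind forecast of 2.18 Å for C9-C6 at the transition state is 0.07 Å shorter than the calculated value and counts as a hit. The forecast of 2.42 Å for C8-C4 is 0.10 Å shorter than the calculated value and counts as a hit.

How far has each forming bond come? The charges are IAO charges and the bond orders are of Wiberg's kind, in the IAO basis, at B3LYP-D3(BJ)/def2-SVP. C9-C6 stands at 27% of its change in bond order at the transition state, and C8-C4 stands at 16% of its change in bond order. The blind forecast that C9-C6 would be further along than C8-C4 at the transition state has the numbers leaning in its favour: they put C9-C6 ahead, though not by enough on every measure for a firm call. Where on the path does the saddle lie? The two forming bonds have made 21% of their change in bond order on average at the transition state, and the saddle point is early. The path has a single stage.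

Now the energies. The setting, unless another is named: electronic energy, ωB97M-V/def2-TZVP//B3LYP-D3(BJ)/def2-SVP, the gas phase, with a barrier measured from the separated molecules. How high is the climb? The calculation gives a 9.5 kcal/mol barrier above the separated molecules, in electronic energy at ωB97M-V/def2-TZVP//B3LYP-D3(BJ)/def2-SVP in the gas phase. The blind forecast of 13.0 kcal/mol for the barrier in electronic energy above the separated molecules at ωB97M-V/def2-TZVP//B3LYP-D3(BJ)/def2-SVP in the gas phase lies 3.5 kcal/mol over the calculated value.

What does it cost to bend each partner into shape? Here the electronic distortion energy of partner A at B3LYP-D3(BJ)/def2-SVP in the gas phase, 11.4 kcal/mol, and that of partner B, 10.8 kcal/mol, are about the same. Once bent, the two partners meet with an electronic interaction energy of -20.0 kcal/mol between the two distorted partners at the transition state at B3LYP-D3(BJ)/def2-SVP in the gas phase.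

Where does the step end? It ends with a -73.7 kcal/mol reaction energy between the separate, relaxed molecules of the two sides, in electronic energy at ωB97M-V/def2-TZVP//B3LYP-D3(BJ)/def2-SVP in the gas phase.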